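In the azide `N#CC[N:1]=[N+:8]=[N-:9]` the substituted nitrogen N1 carries a methylene group that bears a cyano group, N8 is the central nitrogen with the formal positive charge, and N9 is the terminal nitrogen with the formal negative charge. In the alkyne `[CH:7]#[C:3]C(=O)OCC` the carbon C3 holds the ethyl ester group, while C7 is the terminal carbon and holds only a hydrogen. The labelled reaction is `N#CC[N:1]=[N+:8]=[N-:9].CCOC(=O)[C:3]#[CH:7]>>CCOC(=O)[c:3]1[n:1](CC#N)[n:8][n:9][cH:7]1`. Two new bonds appear: N1-C3 forms and N9-C7 forms. The product `CCOC(=O)c1cnnn1CC#N` therefore contains a five-membered ring of three nitrogen atoms and two carbon atoms, with the ester group on the ring carbon next to the substituted nitrogen. Both partners enter one saddle point as separate molecules. How high does that saddle point lie, and how does the answer depend on the kind of energy in which it is quoted? A convention is needed before any value is given: the level is ωB97M-V/def2-TZVP//B3LYP-D3(BJ)/def2-SVP in the gas phase and the energies are given in electronic energy, unless something else is named; a barrier is counted from the separated molecules. For the bare climb the calculation finds a barrier of 15.9 kcal/mol in electronic energy above the separated molecules at ωB97M-V/def2-TZVP//B3LYP-D3(BJ)/def2-SVP in the gas phase. The vibrational ground-state term comes next, and going from electronic energy to electronic energy with zero-point energy at B3LYP-D3(BJ)/def2-SVP in the gas phase moves the barrier, counted from the separated molecules, by 0.8 kcal/mol, which counts as about the same. With that term included the saddle point stands at a barrier of 16.7 kcal/mol in electronic energy with zero-point energy above the separated molecules at ωB97M-V/def2-TZVP//B3LYP-D3(BJ)/def2-SVP in the gas phase. The enthalpy of activation is the enthalpy of the saddle-point structure less that of the starting molecules, thermal terms included on both sides. Here going from electronic energy to enthalpy at B3LYP-D3(BJ)/def2-SVP in the gas phase moves the barrier, counted from the separated molecules, by 0.4 kcal/mol, which counts as about the same. The computed value is a barrier of 16.2 kcal/mol in enthalpy above the separated molecules at ωB97M-V/def2-TZVP//B3LYP-D3(BJ)/def2-SVP in the gas phase. What does the step to free energy do to a climb counted from two separate molecules? In the harmonic treatment, going from electronic energy to free energy (harmonic, 1 atm) at B3LYP-D3(BJ)/def2-SVP in the gas phase raises the barrier, counted from the separated molecules, by 13.6 kcal/mol. The same saddle point then carries a barrier of 29.5 kcal/mol in free energy (harmonic, 1 atm) above the separated molecules at ωB97M-V/def2-TZVP//B3LYP-D3(BJ)/def2-SVP in the gas phase. The low-frequency modes can be handled in another way, which leads to a barrier of 30.3 kcal/mol in free energy (low modes after Grimme, 1 atm) above the separated molecules at ωB97M-V/def2-TZVP//B3LYP-D3(BJ)/def2-SVP in the gas phase. The standard state remains as the last choice. With the harmonic modes kept, the optimised structures give a barrier of 27.6 kcal/mol in free energy (harmonic, 1 M) above the separated molecules at ωB97M-V/def2-TZVP//B3LYP-D3(BJ)/def2-SVP in the gas phase. With both changes applied, the quoted value becomes a barrier of 28.4 kcal/mol in free energy (low modes after Grimme, 1 M) above the separated molecules at ωB97M-V/def2-TZVP//B3LYP-D3(BJ)/def2-SVP in the gas phase.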